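The difluoromethyl member: `[CH3:6][OH:1].FC(F)C[CH:2]=[O:4]>>[CH2:6]=[O:1].FC(F)C[CH2:2][OH:4]`

The 4-cyanophenyl member: `[CH3:6][OH:1].N#Cc1ccc(C[CH:2]=[O:4])cc1>>[CH2:6]=[O:1].N#Cc1ccc(C[CH2:2][OH:4])cc1`

One class holds both reactions shown: taken from left to right as drawn, either one is an uncatalysed transfer of two hydrogens from an alcohol to a carbonyl group.

One group is swapped between the two structures: the difluoromethyl member has a difluoromethyl group on the methylene carbon of its aldehyde, and the 4-cyanophenyl member has a 4-cyanophenyl group there. On the left-hand side of each reaction stand methanol and that aldehyde, with C2 as its carbonyl carbon and O4 as its carbonyl oxygen. On the right-hand side stand formaldehyde, made up of C6 and O1, and the primary alcohol that carries the same group, with O4 as its hydroxyl oxygen on C2. In both members, the right-hand side has H6-C2 and H1-O4, which the left-hand side lacks. H6-C6 and O1-H1 are gone. C6-O1 rises to a double bond, and C2-O4 drops to a single bond. The changed group sits on none of these atoms and next to none of them. On the left-hand side the methylene carbon stands between the group and the carbonyl carbon C2; on the right-hand side it stands between the group and the alcohol carbon C2. C6 and O1 belong to the other molecule on each side. In the 4-cyanophenyl member, the cyano group stands on the ring carbon opposite the methylene.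

Reactants and products keep the structures optimised at B3LYP-D3(BJ)/def2-SVP, at whichever level their energy is computed; a reaction energy is, for both members, the difference between the separate, relaxed molecules of the two sides, left-hand side subtracted from right-hand side; what is compared throughout is the electronic reaction energy in the gas phase; two reaction energies within 1.0 kcal/mol of each other are too close to call; otherwise the more negative one is named as the lower.

For the reaction energy at B3LYP/def2-SVP the calculation returns 2.3 kcal/mol for the difluoromethyl member and 3.5 kcal/mol for the 4-cyanophenyl member: a difference of 1.2 kcal/mol, and the difluoromethyl member lies lower.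

The difluoromethyl member has a reaction energy of 1.7 kcal/mol at B3LYP-D3(BJ)/def2-SVP, the 4-cyanophenyl member one of 2.6 kcal/mol: too close to call, the difference being 0.9 kcal/mol.

Subtracting the difluoromethyl member's reaction energy from the 4-cyanophenyl member's gives the energy of a formal exchange: the 4-cyanophenyl member's reaction forwards, the difluoromethyl member's backwards.

From B3LYP/def2-SVP to B3LYP-D3(BJ)/def2-SVP, -0.6 kcal/mol is the shift of the difluoromethyl member's reaction energy and -0.9 kcal/mol that of the 4-cyanophenyl member's; that takes the difference from +1.2 kcal/mol to +0.9 kcal/mol: a change of 0.3 kcal/mol.

For this class the count runs over 249 pairs, which draw on 225 reactions: by size, reaction energies shift by 0.6 kcal/mol in the median and differences change by 0.2 kcal/mol; eight in ten differences change by no more than 0.4 kcal/mol; for the 162 pairs that can be ranked at B3LYP/def2-SVP, the ranking at B3LYP-D3(BJ)/def2-SVP is the same in 152, reversed in none and too close to call in 10; this pair is part of that count.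

For one more pair from the class, the difference at B3LYP-D3(BJ)/def2-SVP can be put equal to the one at B3LYP/def2-SVP, a rule that is off by 0.4 kcal/mol or less eight times out of ten; of the 162 ranked pairs the ranking survives in 152; the 0.2 kcal/mol of a difference compares with 0.6 kcal/mol for a reaction energy on its own: at least double; agreement between the two settings is counted; the accuracy of either level is a separate matter.

For this pair the rule is off by 0.3 kcal/mol, a miss within the 0.4 kcal/mol that covers eight pairs in ten; the difluoromethyl member lies lower at B3LYP/def2-SVP, while at B3LYP-D3(BJ)/def2-SVP no lower member can be named.

How often such an estimate holds was counted on some computed cases of the class; for further cases it may hold less often.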